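Two bonds concern you in `Clc1ccc(C2([S@@H+:4][SiH2-:6])CC2)cc1>>Clc1ccc(C2([S:4][SiH3:6])CC2)cc1`: Si6-H4 forms and S4-H4 breaks. Read the left side of the drawing. S4 carries H4, the silicon Si6 and a ring carbon, and it bears a formal plus charge. Si6 bears a formal minus charge and two hydrogens of its own. What is different on the right? Both charges are gone, the former H4 is bonded to Si6, which now has three hydrogens, and S4 links Si6 to the ring carbon. That carbon belongs to a three-membered ring and also carries a chlorophenyl group, and neither of these takes part in the bond changes as drawn.

The step drawn here, read from left to right, is a shift of a hydrogen from sulfur to silicon in the Lewis adduct of a silylene with a single thiol molecule, the second half of the insertion into the S-H bond, computed in the gas phase.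

The saddle point and the minima on both sides were optimised at B3LYP-D3(BJ)/def2-SVP, and every other level you meet today is a single point on those geometries. So what is open? How high is the barrier between these two minima? Which way does each exchange of level shift that number, and by how much? And where does the product lie relative to the reactant? The setting, unless another is named: electronic energy, B3LYP-D3(BJ)/def2-SVP, the gas phase, with a barrier measured from the reactant at its lowest located minimum.

Let us take the shifts before the barriers themselves. Begin with the same functional name on another basis set. From B3LYP-D3(BJ)/def2-SVP to B3LYP-D3(BJ)/def2-TZVP//B3LYP-D3(BJ)/def2-SVP the barrier, counted from the reactant at its lowest located minimum, rises by 1.5 kcal/mol; both barriers are in electronic energy in the gas phase. Now stay on that basis set and exchange the functional. From B3LYP-D3(BJ)/def2-SVP to PBE0-D3(BJ)/def2-TZVP//B3LYP-D3(BJ)/def2-SVP the barrier, counted from the reactant at its lowest located minimum, rises by 1.3 kcal/mol; both barriers are in electronic energy in the gas phase. A third functional on that basis set comes next. From B3LYP-D3(BJ)/def2-SVP to ωB97M-V/def2-TZVP//B3LYP-D3(BJ)/def2-SVP the barrier, counted from the reactant at its lowest located minimum, rises by 4.4 kcal/mol; both barriers are in electronic energy in the gas phase. Now turn to the remaining basis set, which appears with two functionals. What does the first of them do? From B3LYP-D3(BJ)/def2-SVP to M06-2X/6-311+G(d,p)//B3LYP-D3(BJ)/def2-SVP the barrier, counted from the reactant at its lowest located minimum, rises by 2.5 kcal/mol; both barriers are in electronic energy in the gas phase. And the second? From B3LYP-D3(BJ)/def2-SVP to ωB97X-D/6-311+G(d,p)//B3LYP-D3(BJ)/def2-SVP the barrier, counted from the reactant at its lowest located minimum, rises by 1.9 kcal/mol; both barriers are in electronic energy in the gas phase.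

With the shifts in hand, what are the barriers themselves? Your reference is a barrier that comes to 15.2 kcal/mol above the reactant at its lowest located minimum, in electronic energy at B3LYP-D3(BJ)/def2-SVP in the gas phase. Take the levels in the same order as before. The calculation then has a barrier that comes to 16.7 kcal/mol above the reactant at its lowest located minimum, in electronic energy at B3LYP-D3(BJ)/def2-TZVP//B3LYP-D3(BJ)/def2-SVP in the gas phase. Next stands a barrier that comes to 16.5 kcal/mol above the reactant at its lowest located minimum, in electronic energy at PBE0-D3(BJ)/def2-TZVP//B3LYP-D3(BJ)/def2-SVP in the gas phase. The third entry on that basis set is a barrier that comes to 19.6 kcal/mol above the reactant at its lowest located minimum, in electronic energy at ωB97M-V/def2-TZVP//B3LYP-D3(BJ)/def2-SVP in the gas phase. On the remaining basis set you meet a barrier that comes to 17.7 kcal/mol above the reactant at its lowest located minimum, in electronic energy at M06-2X/6-311+G(d,p)//B3LYP-D3(BJ)/def2-SVP in the gas phase. The list closes with a barrier that comes to 17.1 kcal/mol above the reactant at its lowest located minimum, in electronic energy at ωB97X-D/6-311+G(d,p)//B3LYP-D3(BJ)/def2-SVP in the gas phase.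

Now the other end of the path: how does the product stand against the reactant? Your reference here is a -44.3 kcal/mol reaction energy between the reactant and the product, each at its lowest located minimum, in electronic energy at B3LYP-D3(BJ)/def2-SVP in the gas phase. In the same order of levels, next comes a -44.5 kcal/mol reaction energy between the reactant and the product, each at its lowest located minimum, in electronic energy at B3LYP-D3(BJ)/def2-TZVP//B3LYP-D3(BJ)/def2-SVP in the gas phase. Then you have a -44.8 kcal/mol reaction energy between the reactant and the product, each at its lowest located minimum, in electronic energy at PBE0-D3(BJ)/def2-TZVP//B3LYP-D3(BJ)/def2-SVP in the gas phase, followed by a -45.5 kcal/mol reaction energy between the reactant and the product, each at its lowest located minimum, in electronic energy at ωB97M-V/def2-TZVP//B3LYP-D3(BJ)/def2-SVP in the gas phase. The remaining basis set gives a -45.8 kcal/mol reaction energy between the reactant and the product, each at its lowest located minimum, in electronic energy at M06-2X/6-311+G(d,p)//B3LYP-D3(BJ)/def2-SVP in the gas phase, and finally a -47.2 kcal/mol reaction energy between the reactant and the product, each at its lowest located minimum, in electronic energy at ωB97X-D/6-311+G(d,p)//B3LYP-D3(BJ)/def2-SVP in the gas phase.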